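Let us put the step on the board and read it slowly: `C[B:9](C)[CH2:4]/[CH:7]=[CH:2]/c1ccccc1F>>C[B:9](C)[C@@H:2](c1ccccc1F)[CH:7]=[CH2:4]`. The forecaster pictured the empty orbital on B9 reaching over to the far end of the allyl unit as the bond to C4 loosens. The step drawn here, read from left to right, is a 1,3-borotropic shift of an allylboron compound.

We read the drawing for ourselves now. On the left, B9 carries two methyl groups and sits on the methylene carbon C4. C7 and C2 share the double bond, and C2 bears a benzene ring with a fluorine beside the point of attachment. On the right, B9 sits on C2, which keeps that ring, and the double bond lies between C7 and the terminal C4. So B9-C2 forms, B9-C4 breaks, C4-C7 rises to a double bond and C7-C2 drops to a single bond.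

The forecaster reasoned that the transition state would have boron bridging both end carbons. It judged the reactant the comfortable arrangement, with the double bond conjugated to the ring and boron on a primary carbon. It argued that the product would be less stable, because boron would sit on a secondary benzylic carbon and the new vinyl group would lie out of conjugation. The ring at C2 should give some help in the bridged structure, but the forecaster thought the ortho fluorine would work mildly against it. The forecaster concluded that the step would be uphill and that its barrier would stand above that of the unsubstituted parent. It reasoned that an uphill step should place the transition state toward the product side, so it concluded that the transition state would be late. It expected both boron-carbon bonds to be stretched beyond a normal length, and it thought both would stay within bridging distance.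

Time to turn to the calculation, and we take the energy first. Before any height goes on the board, we fix the convention: unless something else is named, an energy here is an electronic energy at ωB97M-V/def2-TZVP on geometries from B3LYP-D3(BJ)/def2-SVP in the gas phase, and a barrier is counted from the reactant at its lowest located minimum. The climb from `CB(C)C/C=C/c1ccccc1F` comes out as a 12.9 kcal/mol barrier in electronic energy above the reactant at its lowest located minimum at ωB97M-V/def2-TZVP//B3LYP-D3(BJ)/def2-SVP in the gas phase. The blind forecast of 18.0 kcal/mol for the barrier in electronic energy above the reactant at its lowest located minimum at ωB97M-V/def2-TZVP//B3LYP-D3(BJ)/def2-SVP in the gas phase was 5.1 kcal/mol too high. For the full step from `CB(C)C/C=C/c1ccccc1F` to `C=C[C@@H](B(C)C)c1ccccc1F`, the calculation has a 1.2 kcal/mol reaction energy in electronic energy between the separate, relaxed molecules of the two sides at ωB97M-V/def2-TZVP//B3LYP-D3(BJ)/def2-SVP in the gas phase. The path has a single stage.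

Now we draw the geometry, beginning with the bond that breaks. The optimised structures have a B9-C4 distance of 1.59 Å at the reactant end of the path and a B9-C4 distance of 1.95 Å at the transition state. The forecast of 2.15 Å for B9-C4 was 0.20 Å too long. We go on to the bond that forms, where the computed path has a B9-C2 distance of 1.60 Å at the product end of the path and a B9-C2 distance of 1.77 Å at the transition state. The forecast of 2.05 Å for B9-C2 was 0.28 Å too long. Side by side on the board, B9-C2 at the transition state, 1.77 Å, is shorter than B9-C4, 1.95 Å.

What about the electrons? Here by bond order is meant the Wiberg bond order in the IAO basis, by charge the IAO charge, at B3LYP-D3(BJ)/def2-SVP. We write the charges atom by atom, and boron has 0.35 e on B9 at the reactant end of the path and 0.21 e on B9 at the transition state. The carbon that boron leaves has -0.38 e on C4 at the reactant end of the path and -0.29 e on C4 at the transition state. The carbon that boron reaches has -0.16 e on C2 at the reactant end of the path and -0.19 e on C2 at the transition state. For the two boron contacts, the saddle point has B9-C2 with a bond order of 0.61 and B9-C4 with a bond order of 0.48. Along the carbon chain we read C4-C7 with a bond order of 1.37 and C7-C2 with a bond order of 1.17.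

How far has each boron contact come? B9-C2 has made 65% of its change in bond order, and B9-C4 has made 52% of its change in bond order. The two forming and breaking bonds have made 58% of their change in bond order on average, with a synchronicity of 0.89 at the transition state. On the position of the saddle point along the path, the blind forecast that the transition state would be late does not hold: the transition state is central.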